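`C[N:8]1[C:6](=[O:4])[C:7](=[O:2])[CH:3]=[C:10]1c1ccc(Br)cc1`

A methyl group sits on N8 and a para-bromophenyl group on C10 in the reaction as drawn, `C[N:8]1[C:6](=[O:4])[C:7](=[O:2])[CH:3]=[C:10]1c1ccc(Br)cc1>>C/[N:8]=[C:10](\c1ccc(Br)cc1)[CH:3]=[C:7]=[O:2].[C-:6]#[O+:4]`. The step drawn here, read from left to right, is a loss of carbon monoxide from a pyrrole-2,3-dione to an imidoylketene. The reactant `C[N:8]1[C:6](=[O:4])[C:7](=[O:2])[CH:3]=[C:10]1c1ccc(Br)cc1` is built on a five-membered ring of N8, C6, C7, C3 and C10. C6 and C7 are neighbouring carbonyl carbons, C6 bearing O4 and C7 bearing O2, and C6 is bonded to N8 in the ring. C3 carries the one ring hydrogen and is joined by a double bond to C10, whose three neighbours are N8, C3 and a carbon of the aryl ring. Two bonds break, N8-C6 and C6-C7, and these are the two ring bonds at C6. The ring opens there, and C6 leaves with O4 as the diatomic product `[C-:6]#[O+:4]`, drawn with a negative formal charge on carbon, a positive formal charge on oxygen and a triple bond between them. C6-O4 is drawn double in the reactant. N8-C10 rises to a double bond, and N8 becomes the nitrogen of an imine. C3-C10 drops to a single bond. C7-C3 rises to a double bond. The open chain of `C/[N:8]=[C:10](/[CH:3]=[C:7]=[O:2])c1ccc(Br)cc1` runs from N8 by way of C10 and C3 to C7 and ends in O2, with C7 as the central carbon of the ketene, doubly bonded to both C3 and O2. One level serves throughout, B3LYP-D3(BJ)/def2-SVP, and the energies are electronic; each barrier stands above the reactant at its lowest located minimum; no structure was relaxed in a solvent model: each such model acts on the gas-phase geometries as they are. From a conductor-like polarizable continuum model of acetonitrile to the SMD (solvation model based on density) continuum model of acetonitrile this step's barrier goes from 50.6 kcal/mol to 52.2 kcal/mol: a change of +1.6 kcal/mol. In the class as counted, 245 steps, eight of ten shifts lie from +1.3 kcal/mol to +1.9 kcal/mol, around a median of +1.6 kcal/mol; this step belongs to those counted and lies within that span. Should a further step of the class come up, the estimate of the barrier in the SMD model of acetonitrile is the value in the conductor-like model of acetonitrile plus 1.6 kcal/mol, the margin being 0.3 kcal/mol, the farthest that the span runs from its median; such a margin leaves each model's own error aside. Put to this step, the rule gives 50.6 kcal/mol plus 1.6 kcal/mol, or 52.2 kcal/mol: to the tenth the barrier computed in the SMD model of acetonitrile; the barrier in the conductor-like model of acetonitrile, left as it is, lies 1.6 kcal/mol from the value computed in the SMD model of acetonitrile.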